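Note to self, groups first. In `COC(=O)Oc1ccc([C:2]#[N+:3][S-:1])cc1`, C2 carries a benzene ring, and that ring has a methyl carbonate group on the carbon para to C2. C2 is triple-bonded to N3, which carries a formal plus charge, and S1, the terminal atom bonded to N3, carries a formal minus charge. In `Br[C:4]#[CH:7]`, the two ends of the triple bond differ: C4 carries bromine and C7 carries one hydrogen. The product side is a single molecule, `COC(=O)Oc1ccc(-[c:2]2[n:3][s:1][cH:7][c:4]2Br)cc1`. The step drawn here, read from left to right, is a 1,3-dipolar cycloaddition of a nitrile sulfide to an alkyne.

Now the bonds. Two bonds form, C2-C4 and S1-C7, one at each end of the triple bond of the alkyne. The product has a five-membered ring holding one sulfur, one nitrogen and three carbons. Going round it, the atoms run C2, N3, S1, C7, C4 and back to C2. No atom is lost: the product holds every atom of both reactants. What is gone is the two triple bonds. C2-N3 is drawn triple on the left and as a ring bond on the right, and the same goes for C4-C7. The product is drawn with no formal charges, and its bromine-bearing C4 stands between C2 and C7.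

The energies are electronic, in the gas phase; the geometries come from B3LYP-D3(BJ)/def2-SVP and stay the same at both levels; by reaction energy is meant the difference between the separate, relaxed molecules of the two sides. At B3LYP/def2-SVP this step's reaction energy is -74.4 kcal/mol; at B3LYP-D3(BJ)/def2-SVP it is -83.1 kcal/mol: the reaction energy shifts by -8.7 kcal/mol. For this class (396 counted steps), the same change of level shifts the reaction energy by -8.8 kcal/mol in the median, by -10.6 kcal/mol to -7.0 kcal/mol in eight of ten; among those counted, this step lies inside that span. Given a further step of the class, its reaction energy at B3LYP/def2-SVP less 8.8 kcal/mol stands for the one at B3LYP-D3(BJ)/def2-SVP, with a margin of 1.8 kcal/mol, as far as that span reaches from the median; what the margin covers is the shift's spread among the counted steps, not the error of either level. This step by the rule: -74.4 kcal/mol less 8.8 kcal/mol comes to -83.2 kcal/mol, against -83.1 kcal/mol at B3LYP-D3(BJ)/def2-SVP; the difference, 0.1 kcal/mol, is inside the margin.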